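What does this step do to its ring, and how high is its barrier in two kinds of calculation?

Start from the drawing: `C[C:7](=O)[C@:1]1(C)[CH:2]=[CH:3][C:9](c2ccccn2)=[CH:6]1>>C[C:7](=O)[C@H:2]1[C:1](C)=[CH:6][C:9](c2ccccn2)=[CH:3]1`.

As drawn, from left to right, this step is a [1,5]-sigmatropic shift of an acyl group around a cyclopentadiene ring.

In the reactant, C1, C2, C3, C9 and C6 make up a five-membered carbon ring. C1 is the one saturated ring atom and a stereocentre as drawn. It bears four carbons: its ring neighbours C2 and C6, a methyl group, and the carbonyl carbon C7 of the acetyl group. C2, C3 and C6 each bear one hydrogen. C9 bears a pyridyl group, attached through the pyridine carbon next to the ring nitrogen, and it has no direct bond to C1. The two ring double bonds are C2-C3 and C9-C6, linked through the single bond C3-C9.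

The acetyl group changes its point of attachment in this step. C7-C1 breaks and C7-C2 forms, so C7 ends up on the ring atom next door, keeping its oxygen and its methyl group. In the ring, C2-C3 drops to a single bond and C9-C6 drops to a single bond. C1-C6 rises to a double bond and C3-C9 rises to a double bond.

New in the product is a saturated stereocentre at C2, which bears the acetyl group and one hydrogen, while C1 is now a doubly bonded ring carbon bearing just its methyl group.

Both barriers are electronic energies in the gas phase, counted from the reactant at its lowest located minimum, on geometries from B3LYP-D3(BJ)/def2-SVP.

From M06-2X/def2-TZVP to ωB97M-V/def2-TZVP this step's barrier goes from 28.4 kcal/mol to 30.0 kcal/mol: by +1.6 kcal/mol.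

The class's own record, 60 steps computed alike: a median move of +1.5 kcal/mol, eight of ten from +1.1 kcal/mol to +1.9 kcal/mol: this step lies inside that span.

A next step of this class computed alike: its barrier at M06-2X/def2-TZVP plus the class's median, give or take 0.4 kcal/mol, is what to expect at ωB97M-V/def2-TZVP: it held in eight of ten or more of these steps.

For this step the sum is 29.9 kcal/mol and the barrier at ωB97M-V/def2-TZVP 30.0 kcal/mol: 0.1 kcal/mol apart, within the allowance.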